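`[H]/N=[C:4](\[CH:1]=O)[CH2:7][C:3](=O)CC`

All right, let us look at what hangs where before we draw any arrows. The imine carbon C4 carries the imine nitrogen with its hydrogen and also a formyl group, whose carbon is C1. Next to C4 sits the methylene carbon C7. On the other side of C7 we find the ketone carbon C3, which carries its oxygen and an ethyl group. Let us write the whole step on the board: `[H]/N=[C:4](\[CH:1]=O)[CH2:7][C:3](=O)CC>>N=[C:4]=[CH2:7].CC[C:3](=O)[CH:1]=O`. On the right-hand side we have two molecules, the ketenimine `C=C=N` and the dicarbonyl `CC[C:3](=O)[CH:1]=O`. In that dicarbonyl the two carbonyl carbons C1 and C3 are directly joined.

Now we read off the bonds. Seen from the formyl group, C1 changes partner: C4-C1 breaks and C3-C1 forms. Seen from the ketone, C7-C3 breaks. C7-C4 rises to a double bond, and the nitrogen sits on the cumulated chain of the ketenimine. Two bonds break and one forms among the reacting atoms C4, C1, C3 and C7, and at the transition state these make a ring of four atoms.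

What would one expect from these structures alone? The forecaster pictured C1 moving toward C3 as an acyl-anion-like fragment. It reasoned that the imine nitrogen and the forming ketenimine would take up the charge left on C4. It argued that attack on C3 would give a transiently tetrahedral carbon. The forecaster thought that C7-C3 should weaken only once that centre is built up. It concluded that the formation of C3-C1 would run ahead of the cleavage of C7-C3. The forecaster pictured an addition stage and a fragmentation stage joined through the single transition state. The forecaster assumed that the products together would lie above the reactant in electronic energy, and it expected a late transition state. The forecaster reasoned that a four-centre acyl shift should be costly, and it guessed one figure for the barrier.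

Three questions are on the board now: where the saddle point sits on the path, how high the saddle point is, and in what sequence the bonds move. We fix our conventions before any energy goes up. Throughout, energies are given in electronic energy at B3LYP-D3(BJ)/def2-SVP in the gas phase, unless something else is named, and a barrier is counted from the minimum at the reactant end of the path. Likewise, the charges are IAO charges and the bond orders are of Wiberg's kind, in the IAO basis.

So we walk the path. What we watch here is the contact between the ketone carbon and the formyl carbon, with the bond that the formyl carbon still has to the imine carbon: at 25% of the stretch of the path in which the bonds change the electronic energy at B3LYP-D3(BJ)/def2-SVP in the gas phase is 55.1 kcal/mol above the minimum at the reactant end of the path, with C3-C1 at 2.08 Å (bond order 0.16), C7-C3 at 1.56 Å (0.91), C4-C1 at 1.98 Å (0.61).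

Where does the transition state lie? The transition state lies at 53% of the stretch of the path in which the bonds change. The blind forecast that the transition state would be late does not hold: judged by how far the bond changes have come, the transition state is central.

How high does that saddle point stand? The calculation finds a barrier of 80.6 kcal/mol in electronic energy above the minimum at the reactant end of the path at B3LYP-D3(BJ)/def2-SVP in the gas phase. A second estimate comes to a barrier of 83.9 kcal/mol in electronic energy above the minimum at the reactant end of the path at ωB97M-V/def2-TZVP//B3LYP-D3(BJ)/def2-SVP in the gas phase. The blind forecast of 50.0 kcal/mol for the barrier in electronic energy above the minimum at the reactant end of the path at B3LYP-D3(BJ)/def2-SVP in the gas phase lies 30.6 kcal/mol under the calculated value.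

Do the bonds change together or one after the other? The blind forecast that C3-C1 would change before C7-C3 along the path holds: along the path C3-C1 changes before C7-C3. In numbers, C3-C1 reaches half of its change at 44% of the stretch of the path in which the bonds change, and C7-C3 reaches half of its change at 71% of that stretch. Now for the old bond of the formyl carbon: along the path C4-C1 changes before C7-C3. And for the path as a whole, the blind forecast that the path would run in two stages does not hold: the path runs in one stage.

Next we look at the methylene carbon and its link to the ketone carbon: at 75% of the stretch of the path in which the bonds change the electronic energy at B3LYP-D3(BJ)/def2-SVP in the gas phase is 64.5 kcal/mol above the minimum at the reactant end of the path, with C3-C1 at 1.56 Å (bond order 0.89), C7-C3 at 1.87 Å (0.42), C4-C1 at 2.49 Å (0.02). At 75% of that stretch the path is not yet at its end: the energy there lies 35.6 kcal/mol above the minimum at the product end of the path. The step has a 28.9 kcal/mol reaction energy in electronic energy between the minima at the two ends of the path at B3LYP-D3(BJ)/def2-SVP in the gas phase.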